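Read from `C1CC1[N+:9](=[CH2:2])[O-:6].N#CC[C:3]#[CH:4]>>N#CC[C:3]1=[CH:4][CH2:2][N:9](C2CC2)[O:6]1`, a cyclopropyl group sits on N9 of the nitrone, and a methylene carrying a cyano group sits on C3 of the alkyne. The step drawn here, read from left to right, is a 1,3-dipolar cycloaddition of a nitrone to an alkyne. The nitrone `[CH2:2]=[N+:9]([O-:6])C1CC1` is a neutral molecule with separated formal charges: a positive one on N9 and a negative one on O6. C2 is its methylene end, joined to N9 by a double bond. The alkyne `[CH:4]#[C:3]CC#N` ends in C4, which carries one hydrogen, and its triple bond joins C4 to the substituted carbon C3. The product side holds one molecule, `N#CC[C:3]1=[CH:4][CH2:2][N:9](C2CC2)[O:6]1`. Two bonds are new: C2-C4 forms between the methylene end of the nitrone and the terminal alkyne carbon, and O6-C3 forms between the nitrone oxygen and the substituted alkyne carbon. C2-N9 drops to a single bond, and C4-C3 drops from a triple to a double bond. None of the drawn bonds is lost outright. The formal charges on N9 and O6 are gone on the product side. The product contains a new five-membered ring made up of one oxygen, one nitrogen and three carbons. In this class two molecules become one; for both reaction energies the reactant side's energy is taken off the product side's: a difference between the separate, relaxed molecules of the two sides; the geometries, the harmonic frequencies and the energies all come from one level, B3LYP-D3(BJ)/def2-SVP in the gas phase; each species counts as an ideal gas at 1 atm, 298.15 K. This step's reaction energy is -54.0 kcal/mol in electronic energy and -37.4 kcal/mol in free energy: a correction of +16.6 kcal/mol. The entropy term alone comes to +13.6 kcal/mol: the product is one molecule where two moved and turned freely, and that motion is now vibration; the remaining +3.0 kcal/mol of the correction comes from zero-point energy and thermal enthalpy. Whatever the class, over 22,021 computed steps in which two molecules become one, the largest with 28 non-hydrogen atoms, the median correction is +18.1 kcal/mol, four in five from +16.1 kcal/mol to +19.7 kcal/mol; where no class is known, add 18.1 kcal/mol to the electronic reaction energy and keep a margin of 2.0 kcal/mol. The margin is too narrow for some kinds of joining, though, whose correction is only about 15 kcal/mol. Set apart as this class, 422 counted steps show a median correction of +16.9 kcal/mol, with +15.4 kcal/mol to +18.3 kcal/mol for four in five; this step's own correction lies inside that range. Knowing the class sharpens the estimate: add 16.9 kcal/mol to the electronic reaction energy of a further step to reach the one in free energy, margin 1.5 kcal/mol, that range's farthest reach from its median; both margins are on the correction between the two kinds of energy, neither on the level's own error. Worked on this step, the rule by the count of molecules gives -35.9 kcal/mol; computed: -37.4 kcal/mol; 1.5 kcal/mol apart, inside the count's margin of 2.0 kcal/mol. Worked with the class's median, -54.0 kcal/mol plus 16.9 kcal/mol comes to -37.1 kcal/mol, 0.3 kcal/mol from the computed -37.4 kcal/mol, inside the class's margin of 1.5 kcal/mol; the nearer estimate is the class's.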